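Which bonds have to be made and broken in `C[Si](C)(C)C/[CH:5]=[CH:6]\[O:9][CH2:1][C:3]#[CH:2]>>C[Si](C)(C)C[C@@H:5]([CH:2]=[C:3]=[CH2:1])[CH:6]=[O:9]`, and what does each reacting atom bear on either side?

The step drawn here, read from left to right, is a propargyl Claisen-type [3,3]-sigmatropic rearrangement to an allene.

The bond to be made is C5-C2, and the bond to be broken is O9-C1. The reactant is a propargyl vinyl ether, and O9 is its ether oxygen, joining two carbon arms. On one side of O9 stands C6, a vinyl carbon with one hydrogen, double-bonded to C5. C5 carries one hydrogen and a trimethylsilylmethyl group, whose methylene carbon links C5 to a silicon atom with three methyl groups. None of the bonds in that group changes. On the other side of O9 stands C1, a methylene carbon joined to C3. C3 bears no hydrogen and is triple-bonded to C2, the terminal alkyne carbon with its one hydrogen.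

The atoms C5, C6, O9, C1, C3 and C2 run in one unbroken chain, with C5 and C2 at its two ends. At the saddle point these reacting atoms form a ring of six atoms. C5-C2 forms between the two ends of the chain, and O9-C1 breaks in the same step. Four further bonds change their order. C6-O9 rises to a double bond, and C5-C6 drops to a single bond. C1-C3 rises to a double bond, and C3-C2 drops to a double bond.

The product is an open-chain aldehyde with an allene on its carbon skeleton. C6 now bears the carbonyl oxygen O9 and its hydrogen. C5 is a stereocentre as drawn, with its hydrogen, the trimethylsilylmethyl group, C6 and C2 as its four substituents. C2 keeps its hydrogen and opens the allene, C3 stands in its middle, and C1 closes it as a terminal methylene.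

Both barriers count from the reactant at its lowest located minimum, at B3LYP-D3(BJ)/def2-SVP, with geometries and harmonic frequencies of that level, as an ideal gas at 298.15 K and 1 atm; in this class one molecule passes through the saddle point.

The Gibbs free energy of activation is the electronic barrier plus the changes in zero-point energy and thermal enthalpy, plus the entropy term, which is minus the temperature times the change in entropy.

27.3 kcal/mol in electronic energy, 27.2 kcal/mol in free energy: a correction of -0.1 kcal/mol.

Four in five of 177 counted reactions of the class show a correction from -1.4 kcal/mol to +0.5 kcal/mol, median -0.6 kcal/mol; here it lies inside that range.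

Taking 0.6 kcal/mol off the electronic barrier of each of these reactions gave the one in free energy to within 1.1 kcal/mol in at least four cases in five: the margin to keep.

Here: 27.3 kcal/mol less 0.6 kcal/mol leaves 26.7 kcal/mol, against 27.2 kcal/mol computed: 0.5 kcal/mol apart, inside the margin.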